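`CCOC/[C:7]([CH2:8]OCC)=[O+:9]/[O-:6]`

The carbon C7 of the reactant carries two ethoxymethyl groups and is double-bonded to O9, which bears a formal positive charge and is singly bonded to the end oxygen O6, the seat of a formal negative charge. In one of the two groups the methylene carbon C8, next to C7, bears an ethoxy oxygen and two hydrogens, one of them H8. The reaction as drawn is `CCOC/[C:7]([CH2:8]OCC)=[O+:9]/[O-:6]>>CCOC/[C:7](=[CH:8]/OCC)[O:9][OH:6]`. As drawn, from left to right, this step is a 1,4-shift of a hydrogen from the syn alkyl group of a carbonyl oxide to its end oxygen. The chain from C8 through C7 and O9 to O6 holds four atoms, and H8 stands at one end of it. The H8-C8 bond breaks and the H8-O6 bond forms. The C8-C7 bond rises to a double bond, and the C7-O9 bond drops to a single bond. The product, `CCO/[CH:8]=[C:7](/COCC)[O:9][OH:6]`, is a neutral vinyl hydroperoxide: O6 now bears the former H8, O9 links O6 to C7, and C8 bears one hydrogen, its ethoxy group and the new double bond to C7. Electronic energies in the gas phase, barriers from the reactant at its lowest located minimum; both levels on geometries from B3LYP-D3(BJ)/def2-SVP. From B3LYP-D3(BJ)/def2-SVP to ωB97M-V/def2-TZVP this step's barrier goes from 24.1 kcal/mol to 26.0 kcal/mol: by +1.9 kcal/mol. Its class, 52 steps computed alike, has a median of +0.1 kcal/mol for that change, with eight of ten from -0.9 kcal/mol to +0.8 kcal/mol: this step lies over the upper end of that span. A small median move, +0.1 kcal/mol: the allowance is what to mind; take the barrier at B3LYP-D3(BJ)/def2-SVP of a next step computed alike and add the median of its class; the barrier at ωB97M-V/def2-TZVP should lie within 1.0 kcal/mol of that: the sum lay that near in eight of ten or more of the steps counted. With nothing added this step's barriers at B3LYP-D3(BJ)/def2-SVP and at ωB97M-V/def2-TZVP lie 1.9 kcal/mol apart; once the median is added the distance is 1.8 kcal/mol (the sum: 24.2 kcal/mol): outside the allowance. This step is one of the 52 steps counted.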